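`[H]/[O+]=[C-:2]/[C:8]1=[C:1](O)[CH2:3]1`

A: Begin with the ring in which the bonds change: at the saddle point the reacting atoms form a ring of three, namely C1, C3 and C8. The starting structure is `[H]/[O+]=[C-:2]/[C:8]1=[C:1](O)[CH2:3]1`.

B: Read it out for me. What is attached to what?

A: C8 and C1 share the double bond of the small carbocycle, and the methylene carbon C3 bridges them. C1 carries a hydroxyl group. C8 carries the exocyclic carbon C2, drawn with a negative formal charge next to a protonated, positively charged oxygen.

B: And the product?

A: It is `O[C:2]#[C:8][C:1](O)=[CH2:3]`, an open chain. C3-C8 breaks, so the carbocycle is gone. C2-C8 is drawn single in the reactant and triple in the product. C1-C8 drops to a single bond. C1-C3 rises to a double bond, which leaves C3 as a terminal methylene end.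

B: One bond breaks and none forms, then; the other three you named only change order, as does the bond from C2 to its oxygen, which drops from double to single. The formal charges vanish as well, with C2 now bearing an ordinary hydroxyl group. Where were the geometries found?

A: Saddle point and both minima were optimised at B3LYP-D3(BJ)/def2-SVP; every other level is a single point on those structures.

B: Then my questions are these. How high is the barrier for opening at C3-C8? How does that number move when the level is exchanged? What does the reaction energy do?

A: The convention comes ahead of any energy: the level is B3LYP-D3(BJ)/def2-SVP in the gas phase and the energies are given in electronic energy, unless something else is named; a barrier is counted from the minimum at the reactant end of the path. For the climb to the saddle point, keeping the structures of the saddle point and of the minima on both sides as B3LYP-D3(BJ)/def2-SVP gave them, the barrier in electronic energy above the minimum at the reactant end of the path in the gas phase is 5.3 kcal/mol at B3LYP-D3(BJ)/def2-SVP, 5.2 kcal/mol at B3LYP/def2-SVP, 7.9 kcal/mol at M06-2X/def2-TZVP and 7.3 kcal/mol at ωB97M-V/def2-TZVP.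

B: Now the energy of the step itself, in the same order of levels.

A: At the geometry's own level the opening comes with a -47.5 kcal/mol reaction energy in electronic energy between the minima at the two ends of the path at B3LYP-D3(BJ)/def2-SVP in the gas phase. Next stands a -47.5 kcal/mol reaction energy in electronic energy between the minima at the two ends of the path at B3LYP/def2-SVP//B3LYP-D3(BJ)/def2-SVP in the gas phase.

B: And the two levels with the other basis set?

A: The calculation finds a -48.4 kcal/mol reaction energy in electronic energy between the minima at the two ends of the path at M06-2X/def2-TZVP//B3LYP-D3(BJ)/def2-SVP in the gas phase. The fourth value is a -46.2 kcal/mol reaction energy in electronic energy between the minima at the two ends of the path at ωB97M-V/def2-TZVP//B3LYP-D3(BJ)/def2-SVP in the gas phase.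

B: Back to the barrier. I want each shift against the level of the geometry, one at a time.

A: To start, in electronic energy in the gas phase, the change from B3LYP-D3(BJ)/def2-SVP to B3LYP/def2-SVP//B3LYP-D3(BJ)/def2-SVP moves the barrier, counted from the minimum at the reactant end of the path, by 0.1 kcal/mol, which counts as about the same.

B: Go on.

A: Then, in electronic energy in the gas phase, the change from B3LYP-D3(BJ)/def2-SVP to M06-2X/def2-TZVP//B3LYP-D3(BJ)/def2-SVP raises the barrier, counted from the minimum at the reactant end of the path, by 2.6 kcal/mol.

B: And the remaining one?

A: There, in electronic energy in the gas phase, the change from B3LYP-D3(BJ)/def2-SVP to ωB97M-V/def2-TZVP//B3LYP-D3(BJ)/def2-SVP raises the barrier, counted from the minimum at the reactant end of the path, by 2.0 kcal/mol.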